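Which bonds have to be made and broken in `CC(C)[CH2:5][C:7]1([N+:3](=[O:6])[O-:4])CCC1>>CC(C)[CH:5]=[C:7]1CCC1.[N:3](=[O:6])[OH:4]`? H5-O4 forms, H5-C5 breaks and C7-N3 breaks. C5-C7 rises to a double bond. The drawing carries the hydrogen H5 from carbon C5 onto oxygen O4 of the nitro group on C7, while the ring that holds C7 and the isopropyl group on C5 stand unchanged on both sides of the arrow.

The step drawn here, read from left to right, is a five-centre loss of nitrous acid from a nitroalkane.

A sceptic wants three things settled before trusting any single figure for this step. How high is the saddle point? In which kind of energy is that height told? From which minimum is it counted? The drawing answers none of these, and each needs the calculation.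

Here the level is ωB97M-V/def2-TZVP//B3LYP-D3(BJ)/def2-SVP in the gas phase, energies are told in electronic energy and a barrier is measured from the reactant at its lowest located minimum, save where something else is named. The climb to the saddle point comes to a barrier of 47.4 kcal/mol at ωB97M-V/def2-TZVP//B3LYP-D3(BJ)/def2-SVP in the gas phase, in electronic energy, above the reactant at its lowest located minimum.

Is that figure still standing once the vibrations carry their zero-point energy? The saddle point then sits at a barrier of 41.8 kcal/mol at ωB97M-V/def2-TZVP//B3LYP-D3(BJ)/def2-SVP in the gas phase, in electronic energy with zero-point energy, above the reactant at its lowest located minimum. And what happens when the thermal terms enter as well? The calculation places the climb at a barrier of 42.1 kcal/mol at ωB97M-V/def2-TZVP//B3LYP-D3(BJ)/def2-SVP in the gas phase, in enthalpy, above the reactant at its lowest located minimum. What remains in free energy, with every vibration treated as harmonic? The answer is a barrier of 41.3 kcal/mol at ωB97M-V/def2-TZVP//B3LYP-D3(BJ)/def2-SVP in the gas phase, in free energy (harmonic, 1 atm), above the reactant at its lowest located minimum.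

That answer rests on the harmonic picture of every vibration, and the soft ones deserve a second look. The treatment of low modes after Grimme gives each vibration an entropy between that of a harmonic oscillator and that of a free rotor, the closer to the rotor the softer the vibration, and it keeps zero-point energy and enthalpy harmonic. Applied here, it yields a barrier of 41.3 kcal/mol at ωB97M-V/def2-TZVP//B3LYP-D3(BJ)/def2-SVP in the gas phase, in free energy (low modes after Grimme, 1 atm), above the reactant at its lowest located minimum. The standard state is the next thing to question, once for each treatment of the vibrations. The two answers are a barrier of 41.3 kcal/mol at ωB97M-V/def2-TZVP//B3LYP-D3(BJ)/def2-SVP in the gas phase, in free energy (harmonic, 1 M), above the reactant at its lowest located minimum and a barrier of 41.3 kcal/mol at ωB97M-V/def2-TZVP//B3LYP-D3(BJ)/def2-SVP in the gas phase, in free energy (low modes after Grimme, 1 M), above the reactant at its lowest located minimum.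

Does the level used for the geometry show these corrections too? At B3LYP-D3(BJ)/def2-SVP in the gas phase, electronic energy with zero-point energy in place of electronic energy lowers the barrier, counted from the reactant at its lowest located minimum, by 5.6 kcal/mol. At B3LYP-D3(BJ)/def2-SVP in the gas phase, free energy (harmonic, 1 atm) in place of electronic energy lowers the barrier, counted from the reactant at its lowest located minimum, by 6.1 kcal/mol.

That leaves the zero of the count. A single molecule stands on the left of the arrow. The path itself, however, begins in a minimum of its own. Taken from that end, the same saddle point carries a barrier of 46.7 kcal/mol at ωB97M-V/def2-TZVP//B3LYP-D3(BJ)/def2-SVP in the gas phase, in electronic energy, above the minimum at the reactant end of the path.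

Where does the step lead? The step ends with a 19.1 kcal/mol reaction energy at B3LYP-D3(BJ)/def2-SVP in the gas phase, in electronic energy, between the minima at the two ends of the path. The calculation also finds a 16.7 kcal/mol reaction energy at ωB97M-V/def2-TZVP//B3LYP-D3(BJ)/def2-SVP in the gas phase, in electronic energy, between the minima at the two ends of the path.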